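`O=[c:4]1[o:3][n:6][c:1](-[c:9]2ccc(-c3cccc(C(F)(F)F)c3)o2)[o:8]1`

Four bonds to track, so I name them. C9-N6 forms. C9-C1 breaks. N6-O3 breaks. C4-O8 breaks. That makes one bond formed and three lost. I write the step down to read the atoms: `O=[c:4]1[o:3][n:6][c:1](-[c:9]2ccc(-c3cccc(C(F)(F)F)c3)o2)[o:8]1>>O=[C:4]=[O:3].FC(F)(F)c1cccc(-c2cc[c:9]([N:6]=[C:1]=[O:8])o2)c1`. As drawn, from left to right, this step is a loss of carbon dioxide from a dioxazolone to an isocyanate (the Lossen type).

Now the left side. The central ring has five atoms: C1, O8, C4, O3 and N6. All four bonds on my list touch that ring. C4 carries an oxygen outside the ring as a carbonyl. C1 carries C9. C9 belongs to a furan ring. The other carbon beside the furan oxygen carries a phenyl ring with a trifluoromethyl group.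

Now the right side. O3 stays on C4, and that pair with the carbonyl oxygen makes the carbon dioxide. N6 stays on C1, C1 stays on O8, and C9 is now bonded to N6. So C9 has to move from C1 to N6. The drawing also tells me that C1-O8 rises to a double bond. O3-C4 rises to a double bond as well.

That settles what has to happen. It leaves open the order and the price. I fix my terms now: unless the sentence names something else, read every energy as electronic energy at B3LYP-D3(BJ)/def2-SVP in the gas phase and every barrier as measured from the minimum at the reactant end of the path. Also, bond orders are Wiberg bond orders in the IAO basis.

Four bonds, one path. Do they change together or one after the other? Along the path C9-N6 lags behind N6-O3, and along the path C4-O8 changes before C9-C1. Along the path the bonds change in one stage.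

I go to the ring and watch N6-O3 and C4-O8. I keep C9-N6 and C9-C1 in view too. Once 26% of the stretch of the path in which the bonds change lies behind, the electronic energy at B3LYP-D3(BJ)/def2-SVP in the gas phase has come to 37.9 kcal/mol above the minimum at the reactant end of the path; C9-N6 measures 2.15 Å (bond order 0.14), C9-C1 measures 1.49 Å (0.93), N6-O3 measures 1.84 Å (0.50), C4-O8 measures 1.90 Å (0.38).

Where does the transition state lie? The transition state comes at 32% of the stretch of the path in which the bonds change. Bond orders give me another gauge. The four forming and breaking bonds have made 43% of their change in bond order at the transition state, on average: by that measure (under 40% early, over 60% late) it is central; where it lies on the way, in per cent of the stretch, is another measure.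

How high does the path go? The climb comes out as a barrier of 39.3 kcal/mol at B3LYP-D3(BJ)/def2-SVP in the gas phase, in electronic energy, above the minimum at the reactant end of the path. Beside it stands a barrier of 43.0 kcal/mol at ωB97M-V/def2-TZVP//B3LYP-D3(BJ)/def2-SVP in the gas phase, in electronic energy, above the minimum at the reactant end of the path.

Which has moved further at that saddle point, C9-N6 or the two ring bonds? N6-O3 is further along than C9-N6 at the transition state, and at the transition state, C9-N6 is less advanced than C4-O8.

Where on the stretch does C9-C1 give way? C9-C1 is half changed at 67% of the stretch of the path in which the bonds change.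

I stay with C9-N6 and C9-C1 and read them once more. Once 100% of the stretch of the path in which the bonds change lies behind, the electronic energy at B3LYP-D3(BJ)/def2-SVP in the gas phase has come to 19.6 kcal/mol below the minimum at the reactant end of the path; C9-N6 measures 1.41 Å (bond order 0.97), C9-C1 measures 2.02 Å (0.09), N6-O3 measures 2.72 Å (0.00), C4-O8 measures 2.57 Å (0.01). The point at 100% of that stretch is not the path's end: its energy stands 28.7 kcal/mol above the minimum at the product end of the path. In the calculation, the step as drawn has a reaction energy of -48.3 kcal/mol at B3LYP-D3(BJ)/def2-SVP in the gas phase, in electronic energy, between the minima at the two ends of the path.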